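The question is what happens to the bonds in `C[N:9]1[C:3](=[O:7])[C:5](=[O:10])[CH:1]=[C:6]1c1ccc(Cl)cc1>>C/[N:9]=[C:6](\c1ccc(Cl)cc1)[CH:1]=[C:5]=[O:10].[C-:3]#[O+:7]` and how high the barrier to that change stands. N9-C3 and C3-C5 have to break, and no bond forms between atoms that were apart. The starting material, `C[N:9]1[C:3](=[O:7])[C:5](=[O:10])[CH:1]=[C:6]1c1ccc(Cl)cc1`, is a five-membered ring of N9, C3, C5, C1 and C6. N9 carries a methyl group and is bonded to C3 and C6 in the ring. C3 and C5 are neighbouring carbonyl carbons, with O7 on C3 and O10 on C5. C1 carries the one ring hydrogen, and C6 carries the chlorophenyl group. Both ring bonds at C3 are the ones that break, so C3 leaves with O7 as carbon monoxide, `[C-:3]#[O+:7]`, and C3-O7 rises to a triple bond. Of the five ring bonds, two break and three stay: N9-C6, C1-C6 and C5-C1. The ring is now an open chain running N9, C6, C1, C5, O10, drawn as `C/N=C(/C=C=O)c1ccc(Cl)cc1`.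

Each end of that chain has lost a bond to C3, and the drawn product shows how the valences are made up again. N9-C6 rises to a double bond, which gives the imine end of the chain. C1-C6 drops to a single bond, and C5-C1 rises to a double bond. C5 now has double bonds to C1 and O10, which gives the ketene end. The methyl group on N9, the hydrogen on C1 and the chlorophenyl group on C6 stay in place. All of these changes belong to one step, and one molecule gives two. What remains to ask is the height of the barrier.

No structure was relaxed in a solvent: each number there rests on single points at the gas-phase geometries and is set against the gas phase; energies are electronic, at B3LYP-D3(BJ)/def2-SVP, the barrier counted from the minimum at the reactant end of the path; 0.5 kcal/mol or less counts as about the same. The calculation gives this ring opening a barrier of 45.3 kcal/mol in the gas phase. In acetonitrile the conductor-like model raises the barrier by 5.4 kcal/mol and SMD raises it by 7.0 kcal/mol. In toluene the conductor-like model raises the barrier by 2.9 kcal/mol and SMD raises it by 4.6 kcal/mol. In the conductor-like model the barrier comes out 2.5 kcal/mol higher in acetonitrile than in toluene. By charge is meant the IAO charge. The labelled atoms are the five ring atoms and the two carbonyl oxygens O7 and O10 as drawn; at them N9-C3 and C3-C5 break, N9-C6 and C5-C1 rise to double bonds, C1-C6 drops to a single bond, and C3-O7 rises to a triple bond. At the transition state the labelled atoms bear 0.12 e less charge, signs aside, than at the reactant end of the path. Of every 100 steps computed alike whose labelled atoms bear over 0.10 e less charge, signs aside, at the transition state, acetonitrile in the conductor-like model lowers the barrier in 31, leaves it about the same in 35 and raises it in 34: this step is one of the 34 with the higher barrier; in SMD acetonitrile raises this step's barrier.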